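`Fc1ccc([C@@H:8]2[CH:7]=[CH:5][CH2:9][N:3]=[N:1]2)cc1>>Fc1ccc(/[CH:8]=[CH:7]/[CH:5]=[CH2:9])cc1.[N:3]#[N:1]`

`C[C@H:8]1[CH:7]=[CH:5][CH2:9][N:3]=[N:1]1>>C/[CH:8]=[CH:7]/[CH:5]=[CH2:9].[N:3]#[N:1]`

Each of the two reactions drawn here, read from left to right, is a retro-Diels-Alder loss of dinitrogen from a 3,6-dihydropyridazine to a diene.

Same in both: a six-membered ring of four carbons and two nitrogens, the two nitrogens neighbours and double-bonded to each other, with one carbon-carbon double bond in the ring as well. Round the ring the atoms run N1, N3, C9, C5, C7, C8, and C8 is bonded back to N1. N3-N1 is the nitrogen-nitrogen double bond, C7-C5 is the ring's carbon-carbon double bond, and C9 is a methylene carbon. Two bonds break, C8-N1 and C9-N3, and no bond forms between atoms that were unbonded. The two nitrogens leave the ring as dinitrogen, with N3-N1 ending as its triple bond. The four carbons stay linked as an open chain: C7-C5 drops to a single bond, C8-C7 rises to a double bond, and C5-C9 rises to a double bond. The one thing changed is the group on C8. In the 4-fluorophenyl member it is a phenyl ring with fluorine para to the point of attachment; in the methyl member it is a methyl group. C8 is itself a reacting atom: it loses its bond to N1 and keeps the group. The group ends on one terminus of the diene, and C9 is the bare methylene terminus. Each reaction gives that diene and dinitrogen.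

No structure is optimised anew for the other kind of energy: geometries and harmonic frequencies are those of B3LYP-D3(BJ)/def2-SVP; the level B3LYP-D3(BJ)/def2-SVP and the gas phase hold for every barrier here; two barriers that lie 1.0 kcal/mol or less apart count as too close to call; both members' barriers are counted from the reactant at its lowest located minimum; zero-point-corrected means that the zero-point energy of the harmonic vibrations is added to the electronic energy.

In electronic energy, the 4-fluorophenyl member has a barrier of 6.0 kcal/mol and the methyl member one of 8.4 kcal/mol; between the two lies a gap of 2.4 kcal/mol, the 4-fluorophenyl member being the lower.

The barriers in the zero-point-corrected energy are 4.2 kcal/mol for the 4-fluorophenyl member and 6.7 kcal/mol for the methyl member: the 4-fluorophenyl member has the lower one, by 2.5 kcal/mol.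

Between electronic energy and the zero-point-corrected energy the two barriers move by -1.8 kcal/mol (the 4-fluorophenyl member) and -1.7 kcal/mol (the methyl member); the gap between the two, counted as the methyl member's barrier less the 4-fluorophenyl member's, changes from +2.4 kcal/mol to +2.5 kcal/mol, by 0.1 kcal/mol.

Among 315 counted pairs that 253 reactions of the class form, a barrier's move has a median size of 1.8 kcal/mol, a gap's move one of 0.1 kcal/mol, and eight of ten gaps move by no more than 0.3 kcal/mol; of the 144 pairs whose gap is called in electronic energy, the order is kept in the zero-point-corrected energy by 131, turned round by none and too close to call for 13; this pair is among those counted.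

When a further pair of the class is taken up, the gap in the zero-point-corrected energy is usually found within 0.3 kcal/mol of the gap in electronic energy; a single barrier is another matter: its median move, 1.8 kcal/mol, is at least twice the gap's, 0.1 kcal/mol; these numbers leave aside how near the harmonic treatment comes to the truth.

For this pair the gap's move is 0.1 kcal/mol: within the 0.3 kcal/mol of eight in ten; the pair's order holds: the 4-fluorophenyl member has the lower barrier in electronic energy and in the zero-point-corrected energy.

How often such an estimate holds was counted on some computed cases of the class; for further cases it may hold less often.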